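`COC[S-:1].C[S:3][S:6]C1OCCO1`

Bonds to track: S1-S6 forms and S6-S3 breaks, in `COC[S-:1].C[S:3][S:6]C1OCCO1>>COC[S:1][S:6]C1OCCO1.C[S-:3]`. The step drawn here, read from left to right, is a thiol-disulfide exchange, in which a thiolate attacks one sulfur of a disulfide and the other sulfur leaves as a thiolate. This calculation treats one thiolate anion and one disulfide in a continuum model of the solvent, with no explicit solvent molecule and with no thiol or added base.

Reading the drawing: the formal negative charge stands on S1 on the left and on S3 on the right. S3 carries a methyl group. The disulfide also has a five-membered ring with two oxygens in it, and S6 is bonded to the ring carbon between those two oxygens. So S6 is the atom that changes partners.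

Note to self, since this always gets muddled: one saddle point, several correct barriers. Which number is "the barrier" here? How far does it move from one kind of energy to the next? And where does the count begin?

The convention for these notes comes here: unless the sentence names something else, read every energy as electronic energy at ωB97M-V/def2-TZVP on geometries from B3LYP-D3(BJ)/ma-def2-SVP (with p functions on hydrogen) in a conductor-like polarizable continuum model of water and every barrier as measured from the separated molecules; the geometries were optimised in that medium too. Start with the bare electronic energy, where the step has an 11.2 kcal/mol barrier at ωB97M-V/def2-TZVP//B3LYP-D3(BJ)/ma-def2-SVP (with p functions on hydrogen) in a conductor-like polarizable continuum model of water, in electronic energy, above the separated molecules. Now the first correction. Zero-point energy brings an 11.1 kcal/mol barrier at ωB97M-V/def2-TZVP//B3LYP-D3(BJ)/ma-def2-SVP (with p functions on hydrogen) in a conductor-like polarizable continuum model of water, in electronic energy with zero-point energy, above the separated molecules.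

The enthalpy of activation is the enthalpy difference between the transition state and the starting point of the count, with zero-point and thermal vibrational contributions included on top of the electronic energy. As an enthalpy, the step has an 11.5 kcal/mol barrier at ωB97M-V/def2-TZVP//B3LYP-D3(BJ)/ma-def2-SVP (with p functions on hydrogen) in a conductor-like polarizable continuum model of water, in enthalpy, above the separated molecules.

Then free energy, where the step shows a 21.7 kcal/mol barrier at ωB97M-V/def2-TZVP//B3LYP-D3(BJ)/ma-def2-SVP (with p functions on hydrogen) in a conductor-like polarizable continuum model of water, in free energy (harmonic, 1 atm), above the separated molecules. The low modes get their own treatment next, and the step shows a 23.4 kcal/mol barrier at ωB97M-V/def2-TZVP//B3LYP-D3(BJ)/ma-def2-SVP (with p functions on hydrogen) in a conductor-like polarizable continuum model of water, in free energy (low modes after Grimme, 1 atm), above the separated molecules.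

The standard state is the remaining switch, and it applies to both treatments of the modes. Harmonic modes give a 19.8 kcal/mol barrier at ωB97M-V/def2-TZVP//B3LYP-D3(BJ)/ma-def2-SVP (with p functions on hydrogen) in a conductor-like polarizable continuum model of water, in free energy (harmonic, 1 M), above the separated molecules. The Grimme treatment gives a 21.5 kcal/mol barrier at ωB97M-V/def2-TZVP//B3LYP-D3(BJ)/ma-def2-SVP (with p functions on hydrogen) in a conductor-like polarizable continuum model of water, in free energy (low modes after Grimme, 1 M), above the separated molecules. The barrier, counted from the separated molecules, rises by 10.3 kcal/mol when free energy (low modes after Grimme, 1 M) takes the place of electronic energy at B3LYP-D3(BJ)/ma-def2-SVP (with p functions on hydrogen) in a conductor-like polarizable continuum model of water.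

Now the starting point. Up to here every count began at the separated molecules. The two partners also form a complex at the reactant end of the path, and that minimum is a zero of its own. From the complex, the step has a 15.6 kcal/mol barrier at ωB97M-V/def2-TZVP//B3LYP-D3(BJ)/ma-def2-SVP (with p functions on hydrogen) in a conductor-like polarizable continuum model of water, in electronic energy, above the complex of the two partners. The free-energy counterpart is a 15.5 kcal/mol barrier at ωB97M-V/def2-TZVP//B3LYP-D3(BJ)/ma-def2-SVP (with p functions on hydrogen) in a conductor-like polarizable continuum model of water, in free energy (low modes after Grimme, 1 M), above the complex of the two partners.

How far apart do the two zeros lie? Counted from the complex of the two partners the barrier in electronic energy at B3LYP-D3(BJ)/ma-def2-SVP (with p functions on hydrogen) in a conductor-like polarizable continuum model of water is 3.9 kcal/mol higher than counted from the separated molecules. One caution: in a basis of this size each partner borrows the other's basis functions once the two are close, which lowers the complex and the transition state by a few kcal/mol against the separated molecules (basis-set superposition).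

Where does the step lead?

The step ends with a 5.2 kcal/mol reaction energy at ωB97M-V/def2-TZVP//B3LYP-D3(BJ)/ma-def2-SVP (with p functions on hydrogen) in a conductor-like polarizable continuum model of water, in electronic energy, between the minima at the two ends of the path.

The step also shows a 3.8 kcal/mol reaction energy at B3LYP-D3(BJ)/ma-def2-SVP (with p functions on hydrogen) in a conductor-like polarizable continuum model of water, in electronic energy, between the minima at the two ends of the path.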